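`CC(=O)N[CH:7]=[CH2:4].Clc1ccc([C:10](=[O:2])[O:1][OH:9])cc1`

I start with the drawing. C7 carries the amide nitrogen and is double-bonded to C4, the terminal carbon with its two hydrogens. On the other molecule, O9 is the outer oxygen of the peroxy group. It is bonded to O1 and to H9. O1 sits on C10, and C10 also carries the carbonyl oxygen O2 and a benzene ring with a chlorine opposite. I write the step out in full: `CC(=O)N[CH:7]=[CH2:4].Clc1ccc([C:10](=[O:2])[O:1][OH:9])cc1>>CC(=O)N[C@H:7]1[CH2:4][O:9]1.Clc1ccc([C:10]([OH:2])=[O:1])cc1`.

The step drawn here, read from left to right, is an epoxidation of an alkene by a peracid (the Prilezhaev reaction).

I read the changes off the two sides. C4-O9 forms. C7-O9 forms. H9-O2 forms. O9-H9 breaks. O9-O1 breaks. That makes three bonds that form and two that break.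

What would a forecaster make of these structures? The forecaster reasoned that the nitrogen on C7 would make the alkene strongly nucleophilic. It reasoned that the chlorine-bearing ring and the carbonyl group would make the peracid electron-poor. It expected this pairing to lower the barrier and to make the transition state early. The forecaster assumed that H9 would stay mainly on O9 at the saddle point. It expected H9 to shift to O2 only once the oxygen-oxygen bond had separated. It expected C7-O9 to change before H9-O2. The forecaster concluded that one transition state should govern a path in two stages.

Now I turn to the calculation. The level is B3LYP-D3(BJ)/def2-SVP in the gas phase, the energies are given in electronic energy and a barrier is counted from the complex of the two partners, unless something else is named. By bond order is meant the Wiberg bond order in the IAO basis, by charge the IAO charge.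

Where does the transition state lie? The transition state comes at 22% of the stretch of the path in which the bonds change. The blind forecast that the transition state would be early holds: at the transition state the several forming and breaking bonds stand, on average, at 23% of their change in bond order; under 40% counts as early and over 60% as late, so it is early; the per cent of the stretch measures something else, the place on the way.

I fix on O9 and its bonds to O1 and C4. 25% into the stretch of the path in which the bonds change, the electronic energy at B3LYP-D3(BJ)/def2-SVP in the gas phase stands at 16.7 kcal/mol above the complex of the two partners; C4-O9 is 2.01 Å long (bond order 0.39), C7-O9 is 2.32 Å long (0.16), H9-O2 is 1.68 Å long (0.13), O9-H9 is 1.00 Å long (0.74), O9-O1 is 1.85 Å long (0.48).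

Next I want the height of the climb. A second level gives a barrier of 25.9 kcal/mol above the complex of the two partners, in electronic energy at ωB97M-V/def2-TZVP//B3LYP-D3(BJ)/def2-SVP in the gas phase. The level of the geometry gives a barrier of 16.9 kcal/mol above the complex of the two partners, in electronic energy at B3LYP-D3(BJ)/def2-SVP in the gas phase. The blind forecast of 12.0 kcal/mol for the barrier in electronic energy above the complex of the two partners at B3LYP-D3(BJ)/def2-SVP in the gas phase came out 4.9 kcal/mol too low.

Do the bonds change together or one after the other? Along the path C4-O9 changes before C7-O9, and along the path O9-O1 changes before H9-O2. For the pair C7-O9 and H9-O2: the blind forecast that C7-O9 would change before H9-O2 along the path has the numbers leaning its way: the bond orders put C7-O9 ahead, though the lead is not wide enough on every measure for a firm call. The forecast that the path would run in two stages holds: the path runs in two stages through a single transition state, with no minimum between them.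

I follow H9 between O9 and O2 now. 73% into the stretch of the path in which the bonds change, the electronic energy at B3LYP-D3(BJ)/def2-SVP in the gas phase stands at 12.2 kcal/mol below the complex of the two partners; C4-O9 is 1.41 Å long (bond order 0.94), C7-O9 is 1.92 Å long (0.43), H9-O2 is 1.51 Å long (0.26), O9-H9 is 1.09 Å long (0.58), O9-O1 is 2.41 Å long (0.03).

The path goes on beyond the point at 73% of that stretch: the energy there is still 36.7 kcal/mol above the minimum at the product end of the path. The calculation gives a -48.9 kcal/mol reaction energy between the minima at the two ends of the path, in electronic energy at B3LYP-D3(BJ)/def2-SVP in the gas phase.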